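`CC(=O)N(C)C[C@@:5]1([N:8](C)C)[N:4]=[N:6]1`

The bonds that have to break are C5-N4 and C5-N6, the two ring bonds from carbon to nitrogen in the step `CC(=O)N(C)C[C@@:5]1([N:8](C)C)[N:4]=[N:6]1>>CC(=O)N(C)C[C:5][N:8](C)C.[N:4]#[N:6]`. As drawn, from left to right, this step is a loss of dinitrogen from a diazirine to a carbene.

The reactant `CC(=O)N(C)C[C:5]1([N:8](C)C)[N:4]=[N:6]1` is a neutral molecule built around a three-membered ring of C5, N4 and N6. Within this ring, N4 and N6 are joined by a double bond, and each of them has C5 as its one other neighbour. Four single bonds surround C5: to N4, to N6, to N8 and to a methylene carbon. N8 is the nitrogen of a dimethylamino group and carries two methyl groups. The methylene group links C5 to an amide nitrogen. That amide nitrogen bears a methyl group and an acetyl group, whose carbonyl carbon carries a methyl group of its own. This amide chain holds none of the labelled atoms, and it is drawn alike on both sides of the arrow.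

The step makes no bond between atoms that are apart in the reactant. N4 and N6 leave C5 as one molecule, and their double bond becomes the triple bond of dinitrogen, `N#N`. The organic product `CC(=O)N(C)C[C:5][N:8](C)C` has lost the ring, and C5 in it is a divalent carbon bonded to N8 and to the methylene carbon alone. Both products are drawn neutral, with no formal charges. C5-N8 is drawn as a single bond on both sides of the arrow.

Gas phase, electronic energies, barriers from the reactant at its lowest located minimum; the geometries come from B3LYP-D3(BJ)/def2-SVP. At B3LYP/def2-SVP this step's barrier is 14.9 kcal/mol, at B3LYP-D3(BJ)/def2-SVP 16.0 kcal/mol: a move by +1.1 kcal/mol. In its class, 56 steps computed alike, the same change comes to -0.2 kcal/mol in the median and to between -0.9 kcal/mol and +0.7 kcal/mol in eight of ten: this step lies over the upper end of that span. The class's median move, -0.2 kcal/mol, is small: what counts on a next step of this class computed alike is the allowance: the barrier at B3LYP/def2-SVP with the median added came within 0.9 kcal/mol of the barrier at B3LYP-D3(BJ)/def2-SVP in eight of ten or more of these steps. For this step the sum did not come within the allowance: 14.7 kcal/mol, 1.3 kcal/mol from its barrier at B3LYP-D3(BJ)/def2-SVP; with nothing added the two barriers lie 1.1 kcal/mol apart; this step is itself among the 56 steps counted.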